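Start with the groups at the reacting atoms, as drawn: `COc1ccccc1[CH2:5][CH2:9][S@@:6](C)=[O:7]>>COc1ccccc1[CH:5]=[CH2:9].C[S:6][OH:7]`. As drawn, from left to right, this step is a sulfoxide syn elimination. The reactant is a two-carbon chain strung between an aryl ring and a sulfoxide sulfur. C5 is the chain carbon on the ring, a methylene carbon holding H5 and one further hydrogen. The ring carries a methoxy group on the position next to the one that bears C5, so the methoxy group is ortho to the chain. C9 is the second methylene carbon, bonded to C5 on one side and to S6 on the other. S6 bears C9, a methyl group and O7, with a double bond drawn to O7, and its stereo mark makes it a stereocentre of one definite configuration. Nothing in the drawing carries a formal charge. H5 sits on C5, O7 sits on S6, and C9 is the one atom between C5 and S6.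

Five bonds are involved. H5-C5 breaks and H5-O7 forms, so H5 passes from carbon to oxygen. C9-S6 breaks, and that takes the sulfur, its methyl group and O7 off the chain. C5-C9 rises to a double bond, and S6-O7 drops to a single bond. The ring, the methoxy group and the methyl group on sulfur take part in none of these changes. One molecule gives two. The stereo mark on S6 is gone in the sulfur product. The new alkene is a vinyl group on the ring, with C5 bearing the ring and one hydrogen, and C9 a terminal methylene end. In the small sulfur molecule, S6 holds the methyl group and a single bond to O7, and O7 now bears the former H5.

Geometries from B3LYP-D3(BJ)/def2-SVP; on them electronic energies in the gas phase, barriers from the reactant at its lowest located minimum. The barrier of this step: 25.2 kcal/mol at B3LYP-D3(BJ)/def2-SVP; 36.6 kcal/mol at ωB97M-V/def2-TZVP; the move, +11.4 kcal/mol. Eight of ten of the 48 steps of its class computed alike show a move between +10.3 kcal/mol and +13.9 kcal/mol, with a median of +12.1 kcal/mol: this step lies inside that span. The barrier at B3LYP-D3(BJ)/def2-SVP with the class's median added came within 1.8 kcal/mol of the barrier at ωB97M-V/def2-TZVP in eight of ten or more of these steps: allow for as much on a next step of the class. For this step too the sum came within the allowance: 37.3 kcal/mol, 0.7 kcal/mol from its barrier at ωB97M-V/def2-TZVP; without the median added the miss is 11.4 kcal/mol; this step is itself among the 48 steps counted.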